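`CC(=O)[N:1]=[S@@:4](C1CC1)[CH2:7][C:6](C)=[CH2:8]`

The bond to be made is C8-N1 and the bond to be broken is C7-S4 in `CC(=O)[N:1]=[S@@:4](C1CC1)[CH2:7][C:6](C)=[CH2:8]>>CC(=O)[N:1]([CH2:8][C:6](C)=[CH2:7])[S:4]C1CC1`. The step drawn here, read from left to right, is a [2,3] rearrangement of an allyl sulfilimine to an N-allyl sulfenamide. In the reactant, `[CH2:8]=[C:6](C)[CH2:7][S@@:4](=[N:1]C(C)=O)C1CC1`, sulfur S4 is a stereocentre as drawn, with a double bond to N1, a single bond to a cyclopropyl ring and a single bond to C7. N1 bears an acetyl group. C7 is the methylene carbon of an allyl unit that runs through C6 to the terminal methylene carbon C8, and C6 carries a methyl group and a double bond to C8. Within this unit, C6-C7 rises to a double bond and C8-C6 drops to a single bond. In the product, `[CH2:7]=[C:6](C)[CH2:8][N:1]([S:4]C1CC1)C(C)=O`, N1 bears three single bonds, to the acetyl carbon, to S4 and to C8. S4 is left with two single bonds, to N1 and to the cyclopropyl ring, and C7 is now a terminal methylene carbon. The geometries come from B3LYP-D3(BJ)/def2-SVP; the barriers, electronic energies in the gas phase, count from the reactant at its lowest located minimum. This step's barrier reads 13.9 kcal/mol at B3LYP-D3(BJ)/def2-SVP and 25.5 kcal/mol at ωB97M-V/def2-TZVP, a move by +11.6 kcal/mol. The median move among 70 steps of its class computed alike is +10.6 kcal/mol; between +9.0 kcal/mol and +12.0 kcal/mol fall eight of ten moves: this step lies inside that span. To estimate the barrier at ωB97M-V/def2-TZVP of a next step computed alike, take its barrier at B3LYP-D3(BJ)/def2-SVP, add the median of the class and keep 1.6 kcal/mol as allowance; eight of ten or more of the counted steps lay inside. With no median added, this step's two barriers, 13.9 kcal/mol and 25.5 kcal/mol, are 11.6 kcal/mol apart; the sum with the median is 24.5 kcal/mol, 1.0 kcal/mol the distance left: within the allowance. This step is itself among the 70 steps counted.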